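In the reaction as drawn, `FC(F)(F)[C:2]#[N+:5][S-:4].O=S(=O)(c1ccc(Cl)cc1)[C:8]#[N:9]>>O=S(=O)(c1ccc(Cl)cc1)[c:8]1[s:4][n:5][c:2](C(F)(F)F)[n:9]1`, a trifluoromethyl group sits on one reacting carbon and an arylsulfonyl group on the other. As drawn, from left to right, this step is a 1,3-dipolar cycloaddition of a nitrile sulfide to a cyano group. In the nitrile sulfide, three reacting atoms form an open chain: C2 is joined to N5 by a triple bond, and N5 is bonded to the terminal sulfur S4. C2 carries the trifluoromethyl group. N5 bears a formal positive charge and S4 a formal negative charge, which leaves the molecule neutral overall. The second molecule on the left supplies two reacting atoms, C8 and N9, joined by the triple bond of the cyano group, with N9 as its terminal atom. C8 is attached to the sulfur of the sulfonyl group, and that sulfur also carries a benzene ring with a chlorine atom para to it. The right-hand side holds one molecule, with a five-membered ring of one sulfur, two nitrogen and two carbon atoms. Two new bonds join the reactants. C2-N9 forms between the carbon of the nitrile sulfide and the nitrogen of the cyano group. S4-C8 forms between the terminal sulfur and the cyano carbon. The drawing shows no bond broken. C2-N5 and N9-C8 are drawn as triple bonds on the left and as ring bonds on the right. The formal charges on N5 and S4 are gone from the product. A single level serves throughout, B3LYP-D3(BJ)/def2-SVP in the gas phase, for geometries and harmonic frequencies too; throughout this class two molecules become one; both reaction energies are taken between the separate, relaxed molecules of the two sides, the reactant side's energy being taken off the product side's; free energies are for ideal gases at 298.15 K, each species at 1 atm. This step's reaction energy is -67.8 kcal/mol in electronic energy and -50.5 kcal/mol in free energy: a correction of +17.3 kcal/mol. +14.8 kcal/mol is the entropy term by itself: two freely moving molecules have become one, which trades translation and rotation for vibration; beside the entropy term stands +2.5 kcal/mol of zero-point energy and thermal enthalpy. Whatever the class, over 22,021 computed steps in which two molecules become one, the largest with 28 non-hydrogen atoms, the middle one of the corrections is +18.1 kcal/mol; four in five stay between +16.1 kcal/mol and +19.7 kcal/mol; for a similar step of a class not counted here: add 18.1 kcal/mol to its electronic reaction energy; margin 2.0 kcal/mol. That count is mostly of cycloadditions, though, and a whole class of any kind can lie outside its margin, often at about 15 kcal/mol. +17.4 kcal/mol is the median correction of 61 counted steps of this one class; four in five of them lie from +16.4 kcal/mol to +18.3 kcal/mol; this step lies inside that range. Knowing the class sharpens the estimate: add 17.4 kcal/mol to the electronic reaction energy of a further step to reach the one in free energy, margin 1.0 kcal/mol, that range's farthest reach from its median; the margins told here describe the correction's spread, not the reaction energy's accuracy. The coarser rule, worked on this step, gives -49.7 kcal/mol where the calculation has -50.5 kcal/mol: 0.8 kcal/mol apart, inside the coarser rule's margin of 2.0 kcal/mol. With the class's median instead, -67.8 kcal/mol plus 17.4 kcal/mol makes -50.4 kcal/mol, 0.1 kcal/mol away from the computed -50.5 kcal/mol, inside the class's margin of 1.0 kcal/mol; of the two the class's rule lands nearer.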